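The forecaster could see the drawn structures, the two bonds that change, the level and the medium. It could see no number of the calculation: no energy, no length, no bond order and no charge.

The reaction as drawn is `[H]/N=C(/N)[N+:3](C)([O-:4])[CH3:7]>>[H]/N=C(/N)[N:3](C)[O:4][CH3:7]`. On the left, N3 bears a formal positive charge and O4 a formal negative charge. N3 carries two methyl groups, one of them C7, and a carbon that also bears an amino group and an imine nitrogen. On the right, N3 is neutral and keeps one methyl group, while O4 carries C7. C7-O4 forms and C7-N3 breaks.

What can be reasoned from that alone? The forecaster reasoned that C7 would pass over the nitrogen-oxygen bond in a three-membered arrangement, partly bonded to both N3 and O4. It reasoned that a methyl group has no orbitals that bridge two centres easily, so this migration would be intrinsically costly. The forecaster pictured a cation-like carbon with N3 and O4 donating into its empty lobe. It mistakenly thought the lone pairs of the substituent on N3 could help somewhat by conjugating into N3, which is saturated and has no empty p orbital to accept them.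

The oxide oxygen was thought to be a strong nucleophile toward the departing methyl. The forecaster expected the two changing bonds to reach similar lengths, with C7-O4 the shorter of the two because oxygen is smaller. The forecaster judged that the bridging itself would set the barrier even in a strongly exothermic conversion. It concluded that the transition state would be central, and it put a single figure on the barrier.

Does anything interrupt the path? In the calculation, the path runs in one stage.

How long are the changing bonds on the way across? The breaking bond enters with C7-N3 measuring 1.49 Å at the reactant end of the path. Next comes C7-N3 measuring 1.81 Å at the transition state. The forecast of 2.02 Å for C7-N3 came out 0.21 Å too long.

Now the forming bond. The optimised structure has C7-O4 measuring 1.88 Å. The forecast of 1.96 Å for C7-O4 came out 0.08 Å too long, which counts as a hit. But the guess that C7-O4 would be the shorter of the two changing bonds at the transition state did not hold. The other end of the path has C7-O4 measuring 1.42 Å at the product end of the path.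

How far have the bonds come? For this question, by bond order is meant the Wiberg bond order in the IAO basis, by charge the IAO charge, at B3LYP-D3(BJ)/def2-SVP. The computed structure shows C7-O4 with a bond order of 0.40 at the transition state and C7-N3 with a bond order of 0.49. C7-O4 has made 38% of its change in bond order, and C7-N3 has made 48% of its change in bond order. The two forming and breaking bonds have made 43% of their change in bond order on average, with a synchronicity of 0.88 at the transition state. The blind forecast that the transition state would be central holds: this is a central transition state.

What do the three reacting atoms carry? The calculation pairs N3 with a charge of 0.24 e at the reactant end of the path with N3 with a charge of 0.04 e at the transition state. The methyl carbon has C7 with a charge of -0.28 e at the reactant end of the path, then C7 with a charge of -0.14 e at the transition state. The oxygen shows O4 with a charge of -0.67 e at the reactant end of the path, then O4 with a charge of -0.56 e at the transition state.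

What remains is the cost of the step. Here energies are given in electronic energy at M06-2X/def2-TZVP//B3LYP-D3(BJ)/def2-SVP in the gas phase, unless something else is named, and a barrier is counted from the minimum at the reactant end of the path. The overall balance comes to a -13.8 kcal/mol reaction energy in electronic energy between the minima at the two ends of the path at M06-2X/def2-TZVP//B3LYP-D3(BJ)/def2-SVP in the gas phase.

The climb itself comes out as a 60.9 kcal/mol barrier in electronic energy above the minimum at the reactant end of the path at M06-2X/def2-TZVP//B3LYP-D3(BJ)/def2-SVP in the gas phase. The blind forecast of 45.0 kcal/mol for the barrier in electronic energy above the minimum at the reactant end of the path at M06-2X/def2-TZVP//B3LYP-D3(BJ)/def2-SVP in the gas phase came out 15.9 kcal/mol too low.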